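The case under discussion is `c1(Cl)ccc(cc1)-c1cc2C(=O)N(CCCC)[CH2:4]Cn2n1.c1ccc2C([N:6](C(=O)c2c1)[O:1])=O>>CCCCN1C(c2n(nc(c2)-c2ccc(cc2)Cl)C[CH:4]1)=O.C1(=O)c2c(cccc2)C(=O)[N:6]1[OH:1]`. In the substrate, C4 is a ring carbon bearing two hydrogens, H4 among them. One neighbour of C4 is the ring nitrogen, which also carries the butyl group and is bonded to a carbonyl carbon. The other neighbour is a ring methylene group attached to a nitrogen of the pyrazole ring. In the phthalimide oxyl, O1 carries the unpaired electron as drawn and is bonded to N6, and N6 stands between the two carbonyl groups of that partner.

This is a hydrogen atom transfer to the phthalimide N-oxyl radical. As drawn, C4-H4 breaks and H4-O1 forms. In the products, C4 bears one hydrogen and the unpaired electron, and O1 bears the former H4. The drawings leave several matters open. How long are the two bonds to H4 at the saddle? What lengths does N6-O1 take, given that it is drawn as a single bond on both sides? And what does the step cost in energy?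

For the two bonds to H4, the calculation finds lengths of 1.23 Å for H4-O1 and 1.31 Å for C4-H4 at the saddle. Beside these stand C4-H4 measuring 1.09 Å at the path's reactant end and H4-O1 measuring 0.98 Å at the product end of the path. For N6-O1, the optimised structures show an N6-O1 length of 1.25 Å at the reactant end, N6-O1 measuring 1.33 Å in the transition state and N6-O1 measuring 1.37 Å in the path's last minimum.

The question of energy comes next, and for the energies, the zero is the complex of the two partners, in gas-phase electronic energy. The neural network potential OrbMol v2 supplied the energies and coordinates. The potential stands in for ωB97M-V/def2-TZVPD. Every electronic energy includes a correction from a small network taught on similar steps at the potential's target DFT level. How high is the barrier for this transfer of H4 from C4 to O1? The computed step has a barrier that comes to 23.8 kcal/mol. And where does the step finish in energy? It comes out with an energy change of 12.7 kcal/mol, between the path's two minima, where the products stay together as one complex. Only one starting conformer and arrangement of the partners was followed. The electronic energies hold no zero-point energy, and a hydrogen moves in this step.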